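How high is the barrier when iron hands its hydride to this ketone? The step: `CCc1ccc2[nH]cc([C:3](C[C@H](C)CC)=[O:4])c(=O)c2c1.[FeH2:5]<-1<-2(<-[NH:6](CC[P:9]1(C)C)CC[P:1]2(C)C)<-[C-]#[O+]>>CCc1ccc2[nH]cc([C@@H:3](C[C@H](C)CC)[O-:4])c(=O)c2c1.[FeH+:5]<-1<-2(<-[C-]#[O+])<-[NH:6](CC[P:9]1(C)C)CC[P:1]2(C)C`

On Fe5 sit the hydrides H5a and H5b, and N6 carries H6. The ketone partner has two fused six-membered rings, one bearing an ethyl group, the other holding a ring carbonyl and a ring nitrogen with its hydrogen, and C3 links that second ring, O4 and a branched alkyl chain. At the start Fe5 holds carbon monoxide and an amine pincer with two dimethylphosphino arms. The two drawn molecules form one complex at the start. Energies and coordinates were taken from OrbMol v2 (a neural network potential). As drawn, C3-H5a forms, and Fe5-H5a breaks. The step is a hydride transfer from iron to a carbonyl carbon, which gives an ion pair. The complex was taken as a singlet throughout.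

The forecaster saw the structures, the type of step, the method and a remark on the start, but no number. The forecaster began at the metal, where H5a sat opposite H5b on low-spin iron, and judged that these two strong donors pushed against each other, leaving H5a very hydridic and the Fe5-H5a bond weak, with carbon monoxide withdrawing some density without removing that push. The small, electron-rich dimethylphosphino arms seemed to leave room for the ketone to approach at little steric cost. H6 on N6 was taken to hydrogen bond to O4 from the start, and that bond was thought to strengthen as charge built on O4, guiding an outer-sphere transfer and lowering the barrier. The forecaster judged C3 fairly electrophilic on its electron-poor quinolone ring, although the ring nitrogen donated into the system, the neighbouring ring carbonyl competed, and the branched chain added mild hindrance. The gas phase penalised charge separation, but the forecaster pictured a tight ion pair, with O4 holding onto H6 and the cationic iron, stabilised by H5b, sitting nearby, and settled on a modestly uphill step with a moderate barrier. From that uphill step the forecaster reasoned that the saddle point came somewhat late, with H5a nearly shared, Fe5-H5a stretched a little beyond its starting length and C3-H5a still long.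

Now the numbers. OrbMol v2 aims to copy ωB97M-V/def2-TZVPD, and a small network trained at that level on similar steps corrected the electronic energies. Electronic energies contain no zero-point energy, while a hydrogen moves in this step. Counting starts at the starting form, in gas-phase electronic energy. The step has a 7.5 kcal/mol barrier and 6.4 kcal/mol for the reverse step. A single conformer and arrangement of the partners was followed, and a lower one is not ruled out. Counted from the start, the final form is 1.1 kcal/mol higher. The guess of 11.0 kcal/mol for the barrier turned out 3.5 kcal/mol too high. The guess for the end minus the start, 5.0 kcal/mol, ended up 3.9 kcal/mol too high.

Geometry next, starting with the bonds to H5a. C3-H5a is 1.65 Å at the top of the barrier, and at the top of the barrier Fe5-H5a measures 1.65 Å. On C3-H5a in the transition state the forecaster said 1.62 Å, which is 0.03 Å too short, and for Fe5-H5a in the transition state the guess, 1.65 Å, equals what was computed. The amine and the ketone oxygen come after that. N6-H6 is 1.03 Å at the top of the barrier, and at the top of the barrier O4···H6 reads 1.75 Å. At the top of the barrier O4-C3 reads 1.26 Å. Then the iron shell. At the top of the barrier Fe5-H5b measures 1.55 Å, and Fe5-N6 is 2.06 Å at the top of the barrier. Fe5-P1 is 2.18 Å at the top of the barrier, and at the top of the barrier Fe5-P9 stands at 2.18 Å. Last, the end of the step. The step ends at an ion pair, in which O4 is held by H6 on N6. The drawing leaves it out, but at the end H5a is still held by Fe5 as well. Bond lengths at the start and the end are left out, as too few were checked. The remaining steps of the cycle were not computed.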